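`[Pd:5]<-1(<-[C:1]2N(c3c(C)cc(C)cc3C)C=CN2c2c(cc(C)cc2C)C)(<-[CH2:4]=[CH2:2]1)([c:6]1c(c(Br)ccc1)[C@@H](Nc1cc(ccc1C(C)=O)C)C(=O)N)[Br:3]`

The groups next to the metal come first: ethene sits on Pd5 through C4 and C2, and an aryl ring sits on Pd5 through C6. The ring carbon beside C6 carries a side chain, and the ring carbon after that carries a bromine. The side-chain carbon bears a primary amide and a nitrogen leading to a second ring with an acetyl group and a methyl group. Here is the step: `[Pd:5]<-1(<-[C:1]2N(c3c(C)cc(C)cc3C)C=CN2c2c(cc(C)cc2C)C)(<-[CH2:4]=[CH2:2]1)([c:6]1c(c(Br)ccc1)[C@@H](Nc1cc(ccc1C(C)=O)C)C(=O)N)[Br:3]>>[Pd:5]1<-2(<-[cH]3ccc(Br)c([C@H](C(N)=O)Nc4c(C(=O)C)ccc(C)c4)[c:6]32[CH2:2][CH2:4]1)([Br:3])<-[C:1]1N(C=CN1c1c(C)cc(cc1C)C)c1c(C)cc(C)cc1C`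

The drawing shows an insertion of an alkene into a bond between palladium and an aryl carbon. At the start Pd5 bears a dimesityl imidazolylidene carbene and bromide. OrbMol v2 (a neural network potential) gave energies and structures. In the drawing C6-C2 forms while Pd5-C2 breaks and Pd5-C6 loosens. In the end drawing the old ethene is a chain running from C6 through C2 and C4 to Pd5. On Pd5, C6 lies opposite Br3 at the start and C4 opposite C1 at the end; forms with the ligands rearranged were left out. At the start the alkene already lies near the plane of the other ligands, and the cost of turning it from an upright form is not counted. At the end the ring that moved is held side-on by Pd5, through C6 and a neighbouring carbon, drawn as two arrows.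

The forecaster had the structures, the type of step, the method and a remark on the start, and no number. The forecaster began with a neutral square plane and reasoned that an alkene already lying beside C6 needed little rotation before Pd5, C4, C2 and C6 could come together in one closed arrangement. That head start was taken to help, but the neutral metal was read as only moderately electrophilic, with bromide donating strongly. The carbene, pulling from the opposite site, was thought to weaken the hold on the alkene and favour slipping towards C4. The crowded aryl ring, with its bulky neighbour beside C6, was pictured as already turned roughly perpendicular to the plane, at some cost from contact with the mesityl rings. Together these reasons led the forecaster to expect a moderate barrier. At the transition state the forecaster saw C6 bridging Pd5 and C2 in a somewhat early crossing, with the pi cloud of the ring keeping contact with the metal and limiting the stretch of Pd5-C6. The forecaster reasoned that the product traded a pi bond for a carbon-carbon sigma bond and kept a weak, strained contact with the ring, and it expected a clear release of energy.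

Here is what the calculation found. How far along is the new bond? In the starting form C6-C2 is 2.70 Å, at the top of the barrier 1.97 Å, in the final form 1.52 Å. The guess for C6-C2 in the transition structure, 2.05 Å, came out 0.08 Å too long. How far does the aryl carbon let go of the metal? In the starting form Pd5-C6 is 2.03 Å, at the top of the barrier 2.13 Å. The guess for Pd5-C6 at the saddle point, 2.09 Å, was 0.04 Å too short. And what of the ethene carbon that leaves Pd5? Pd5-C2 goes from 2.34 Å through 2.32 Å at the top of the barrier to 2.75 Å. At the top of the barrier C4-C2 comes to 1.42 Å; it is 1.35 Å in the starting form and 1.52 Å in the final form. The angle C6-Pd5-C4 runs from 105° in the starting form to 87° at the top of the barrier. OrbMol v2 aims to copy ωB97M-V/def2-TZVPD, and a small network trained at this level on similar steps corrected the electronic energies. Now for the energies, the part a bench chemist asks about first. The scale is gas-phase electronic energy, from the first minimum. The step needs a climb of 11.8 kcal/mol to the saddle point. The barrier rests on one initial conformer. On the barrier the forecaster gave 17.0 kcal/mol, which is 5.2 kcal/mol too high. The step ends 9.4 kcal/mol below its start. The guess for end minus start, -12.0 kcal/mol, lay 2.6 kcal/mol too low. The final form faces a barrier that comes to 21.2 kcal/mol for the way back. The other steps of the cycle were not computed.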